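The forecaster could see the drawn structures and the bonds that change, and nothing of the calculation: no energy, no length, no bond order. The reaction as drawn is `COC(=O)[C:3]1=[C:2](c2ccccc2)[CH2:6][C:8](=O)[O:9][CH2:7]1>>COC(=O)[C:3]([C:2](c1ccccc1)=[CH2:6])=[CH2:7].O=[C:8]=[O:9]`. As drawn, from left to right, this step is a retro-hetero-Diels-Alder loss of carbon dioxide from a 3,6-dihydro-2-pyranone to a diene. The reactant is a six-membered lactone. Its ring runs C3, C2, C6, C8, O9, C7 and back to C3, with a double bond between C2 and C3. C2 carries the phenyl group and C3 carries the ester group. C6-C8 and C7-O9 break, C6-C2 and C3-C7 rise to double bonds, C2-C3 drops to a single bond, and O9-C8 rises to a double bond. C6 and C7 become the methylene ends of the diene, and C8 and O9 leave as carbon dioxide.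

The forecaster reasoned that the ring would lose carbon dioxide in one motion, with both bonds breaking through a cyclic array of electrons. It reasoned that two strong sigma bonds would have to break, and that only the pi bonds of the diene and the second pi bond of carbon dioxide would be gained. The forecaster thought that the release of a small molecule would offset part of that cost in free energy. The phenyl group on C2 and the ester group on C3 were expected to conjugate with the emerging diene and to lower the barrier somewhat. The forecaster guessed one figure for the barrier on these lines. The forecaster judged that two bonds of different kinds would not break evenly. C6-C8 was thought to be the harder to break, and it was expected to stretch further than C7-O9. The forecaster argued that C7-O9 would keep partial bonding to the straightening carbon dioxide for longer. The forecaster guessed a length for each of the two bonds at the transition state. The forecaster concluded that the transition state would be late, since both bonds would have to be largely broken before carbon dioxide could straighten.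

The calculation locates a saddle point with a single imaginary frequency of 468i cm-1. Its height is the next question. The level is ωB97M-V/def2-TZVP//B3LYP-D3(BJ)/def2-SVP in the gas phase and the energies are given in free energy (harmonic, 1 atm), unless something else is named; a barrier is counted from the minimum at the reactant end of the path. Turning to the climb from the lactone, keeping the structures of the saddle point and of the minima on both sides as B3LYP-D3(BJ)/def2-SVP gave them, the barrier in free energy (harmonic, 1 atm) above the minimum at the reactant end of the path in the gas phase is 36.8 kcal/mol at B3LYP-D3(BJ)/def2-SVP, 42.3 kcal/mol at PBE0-D3(BJ)/def2-SVP, 40.0 kcal/mol at PBE0-D3(BJ)/def2-TZVP, 42.0 kcal/mol at ωB97X-D/def2-TZVP and 42.5 kcal/mol at ωB97M-V/def2-TZVP. The blind forecast of 37.0 kcal/mol for the barrier in free energy (harmonic, 1 atm) above the minimum at the reactant end of the path at ωB97M-V/def2-TZVP//B3LYP-D3(BJ)/def2-SVP in the gas phase was 5.5 kcal/mol too low. The step as a whole has a reaction energy of -7.7 kcal/mol in free energy (harmonic, 1 atm) between the minima at the two ends of the path at ωB97M-V/def2-TZVP//B3LYP-D3(BJ)/def2-SVP in the gas phase. Going from the gas phase to a conductor-like polarizable continuum model of acetonitrile at B3LYP-D3(BJ)/def2-SVP, in electronic energy, lowers the barrier, counted from the reactant at its lowest located minimum, by 1.4 kcal/mol. Going from the gas phase to a conductor-like polarizable continuum model of toluene at B3LYP-D3(BJ)/def2-SVP, in electronic energy, moves the barrier, counted from the reactant at its lowest located minimum, by 0.7 kcal/mol, which counts as about the same.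

The geometry comes next, beginning with the carbon-carbon bond. The optimised structures have C6-C8 at 1.52 Å at the reactant end of the path and C6-C8 at 1.75 Å at the transition state. The forecast of 2.25 Å for C6-C8 was 0.50 Å too long. On the oxygen side, the path runs from C7-O9 at 1.43 Å at the reactant end of the path to C7-O9 at 2.23 Å at the transition state. The forecast of 2.05 Å for C7-O9 was 0.18 Å too short.

Bond orders describe the same saddle point in electronic terms. Charges are IAO charges and bond orders are Wiberg bond orders in the IAO basis, at B3LYP-D3(BJ)/def2-SVP. The two breaking bonds show a C6-C8 bond order of 0.62 at the transition state and a C7-O9 bond order of 0.25. Within the carbon framework, the calculation has a C6-C2 bond order of 1.27, a C3-C7 bond order of 1.51 and a C2-C3 bond order of 1.28. The departing carbon dioxide unit shows an O9-C8 bond order of 1.52. The calculation places -0.33 e on O9 at the reactant end of the path and -0.44 e on O9 at the transition state. The motion across the saddle point divides between the two bonds: C6-C8 makes up 58% of the stretching of the two breaking bonds in the imaginary mode, and C7-O9 makes up 42% of the stretching of the two breaking bonds in the imaginary mode. Along the path the bonds change in one stage. As for the sequence, along the path C7-O9 changes before C6-C8. C6-C8 stands at 35% of its change in bond order at the transition state, and C7-O9 stands at 73% of its change in bond order. The blind forecast that C6-C8 would stretch further and C7-O9 would keep partial bonding for longer does not hold. The two breaking bonds have made 54% of their change in bond order on average. The blind forecast that the transition state would be late does not hold: the transition state is central.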